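Look at the open chain `C[Si](C)(C)O/[C:2](=[CH:6]/[CH:5]=[CH2:7])[CH:1]=[CH2:9]` the way the forecaster did, with nothing but the drawing to go on. The forecaster thought at once of a thermal ring closure of a triene whose two vinyl arms already lie on the same side of the middle double bond. You can check the connectivity yourself. C2 bears the silyloxy group and is joined to C6 and to C1. C6 leads on to C5 and then to the methylene end C7. C1 leads to the other methylene end, C9. The product `C[Si](C)(C)O[C:2]1=[CH:1][CH2:9][CH2:7][CH:5]=[CH:6]1` is a six-membered ring, so C7-C9 forms.

What did the forecaster make of the two ends? It reasoned that both ends carry only hydrogens, so that nothing extra should stand in the way of their meeting. What of the silyloxy group? The forecaster argued that the oxygen lone pair on an inner carbon would feed the triene and soften the climb somewhat. The forecaster concluded that the barrier should lie a little below that of a bare triene. And the saddle point? The forecaster pictured a new bond that would still be long there, since the sigma bond should be only partly made while the pi system would stay spread out. The forecaster judged that the geometry would stand about midway between open chain and closed ring, and it guessed a length for the new bond on that footing.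

Now to what the calculation has for you, beginning with geometry. The optimised saddle point has a C7-C9 distance of 2.26 Å at the transition state. The forecast of 2.20 Å for C7-C9 is 0.06 Å shorter than the calculated value and counts as a hit. At the far side of the path you find a C7-C9 distance of 1.53 Å at the product end of the path.

How far has the bonding come at that point? You need a convention for this: charges are IAO charges and bond orders are Wiberg bond orders in the IAO basis, at B3LYP-D3(BJ)/def2-SVP. The bond between the two ends appears as C7-C9 with a bond order of 0.42 at the transition state, and C7-C9 stands at 41% of its change in bond order. Walk round the carbon chain next. The two bonds drawn double at the ends of the chain appear as C7-C5 with a bond order of 1.47 and C1-C9 with a bond order of 1.48. The middle one is C6-C2 with a bond order of 1.35. The two bonds drawn single in the open chain are C5-C6 with a bond order of 1.45 and C2-C1 with a bond order of 1.35. Do the two ends pick up charge on the way? For one of them the values are C7 with a charge of -0.30 e at the reactant end of the path and C7 with a charge of -0.29 e at the transition state. For its partner they are C9 with a charge of -0.27 e at the reactant end of the path and C9 with a charge of -0.26 e at the transition state. As for the course of the closure, the path has a single stage. On where the saddle point lies along it, the blind forecast that the transition state would be central holds: the transition state is central.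

That leaves the energies, and you want the convention stated once: the level is ωB97M-V/def2-TZVP//B3LYP-D3(BJ)/def2-SVP in the gas phase and the energies are given in enthalpy, unless something else is named; a barrier is counted from the minimum at the reactant end of the path. Across the whole step the computed result is a -24.7 kcal/mol reaction energy in enthalpy between the minima at the two ends of the path at ωB97M-V/def2-TZVP//B3LYP-D3(BJ)/def2-SVP in the gas phase. Does a surrounding medium touch the climb? For one model, going from the gas phase to the SMD (solvation model based on density) continuum model of toluene at B3LYP-D3(BJ)/def2-SVP, in electronic energy, moves the barrier, counted from the reactant at its lowest located minimum, by 0.4 kcal/mol, which counts as about the same. For another, going from the gas phase to the SMD (solvation model based on density) continuum model of acetonitrile at B3LYP-D3(BJ)/def2-SVP, in electronic energy, moves the barrier, counted from the reactant at its lowest located minimum, by 0.2 kcal/mol, which counts as about the same. How high is the climb itself? One functional returns a barrier of 18.4 kcal/mol in enthalpy above the minimum at the reactant end of the path at B3LYP-D3(BJ)/def2-SVP in the gas phase. A second returns a barrier of 22.1 kcal/mol in enthalpy above the minimum at the reactant end of the path at M06-2X/def2-TZVP//B3LYP-D3(BJ)/def2-SVP in the gas phase. The value to carry away from this case is a barrier of 22.5 kcal/mol in enthalpy above the minimum at the reactant end of the path at ωB97M-V/def2-TZVP//B3LYP-D3(BJ)/def2-SVP in the gas phase. Set against it, the blind forecast of 27.0 kcal/mol for the barrier in enthalpy above the minimum at the reactant end of the path at ωB97M-V/def2-TZVP//B3LYP-D3(BJ)/def2-SVP in the gas phase lies 4.5 kcal/mol over the calculated value.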